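`CCC(=O)[C:1]1=[CH:5][O:7][C:3]1(C)C`

What does it do to this ring opening when the group on C1 is propanoyl in one molecule and isobutyl in the other?

Good question, and the place to begin is the single change. The propanoyl group on C1 in `CCC(=O)C1=COC1(C)C` is replaced by the isobutyl group in `CC(C)CC1=COC1(C)C`, and the rest of the molecule stays as drawn. Both molecules carry a ring of four atoms, with two methyl groups on one ring carbon.

Here is the step for the propanoyl member: `CCC(=O)[C:1]1=[CH:5][O:7][C:3]1(C)C>>CCC(=O)[C:1]([CH:5]=[O:7])=[C:3](C)C`. Let us read it bond by bond. O7-C3 breaks, and the ring opens. C1-C3 rises to a double bond, O7-C5 rises to a double bond, and C5-C1 drops to a single bond. C1 keeps its three neighbours, the varied group among them. C3 loses a bond. The varied group stands on C1, one atom away from C3.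

Three things are open now. How high is the barrier for each member? How long is O7-C3 at each transition state? Where does each step end?

Take the energies in turn. The level is ωB97M-V/def2-TZVP//B3LYP-D3(BJ)/def2-SVP in the gas phase, the energies are given in electronic energy and a barrier is counted from the reactant at its lowest located minimum, unless something else is named. Now the barrier: in the calculation, going from the propanoyl member to the isobutyl member raises the barrier in electronic energy above the reactant at its lowest located minimum at ωB97M-V/def2-TZVP//B3LYP-D3(BJ)/def2-SVP in the gas phase by 6.0 kcal/mol, from 23.5 kcal/mol to 29.5 kcal/mol. A second set of barriers comes with the optimised structures: the barrier in electronic energy above the reactant at its lowest located minimum at B3LYP-D3(BJ)/def2-SVP in the gas phase for the propanoyl member, 19.7 kcal/mol, is lower than that for the isobutyl member, 25.8 kcal/mol.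

Next, look at each saddle point, beginning with the bond that breaks. The optimised structures give this answer: O7-C3 at the transition state of the propanoyl member, 2.13 Å, is longer than that bond at the transition state of the isobutyl member, 2.07 Å. Before we place each saddle point on its path, one definition: bond orders are Wiberg bond orders in the IAO basis, at B3LYP-D3(BJ)/def2-SVP. On that footing, the transition state of the propanoyl member is late, and the transition state of the isobutyl member is central.

Each path ends at an open chain, `CCC(=O)C(C=O)=C(C)C` for the propanoyl member and `CC(C)=C(C=O)CC(C)C` for the isobutyl member. For these two ends, the reaction energy in electronic energy between the reactant and the product, each at its lowest located minimum at ωB97M-V/def2-TZVP//B3LYP-D3(BJ)/def2-SVP in the gas phase for the isobutyl member, -18.5 kcal/mol, is lower than that for the propanoyl member, -12.9 kcal/mol.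

Does the O7-C3 distance at the transition state go along with the barrier here?

In this pair the lower barrier in electronic energy above the reactant at its lowest located minimum at ωB97M-V/def2-TZVP//B3LYP-D3(BJ)/def2-SVP in the gas phase goes with the longer O7-C3 distance at the transition state.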